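Bonds to be made and bonds to be broken are read from the labelled reaction `Br[C:9]#[N+:2][O-:7].O=C(C1CC1)[CH:3]=[CH2:5]>>O=C(C1CC1)[C@@H:3]1[O:7][N:2]=[C:9](Br)[CH2:5]1`. The step drawn here, read from left to right, is a 1,3-dipolar cycloaddition of a nitrile oxide to an alkene. The new bonds are C9-C5 and O7-C3, and each joins an end of one molecule to an end of the other. C9-N2, a triple bond in the nitrile oxide, drops to a double bond, and C5-C3, the double bond of the alkene, drops to a single bond. The nitrile oxide `[O-:7][N+:2]#[C:9]Br` is a linear chain of bromine, C9, N2 and O7 as drawn: C9 bears the bromine, N2 carries a formal positive charge and O7 a formal negative charge. Its two reacting ends are C9 and O7. The alkene `[CH2:5]=[CH:3]C(=O)C1CC1` is a ketone. C5 is its methylene end, with two hydrogens, and C3 bears one hydrogen and the carbonyl carbon. That carbonyl carbon also bears a cyclopropyl group, a ring of three carbons. The carbonyl group and the cyclopropyl group hold no reacting atom and stand unchanged in the product. The pairing as drawn puts C9 on the methylene end C5 and O7 on C3, the carbon that bears the ketone group. At the saddle point the reacting atoms form a ring of five atoms, and the ketone's carbonyl group is s-cis to the reacting double bond C5-C3. The product `O=C(C1CC1)[C@H:3]1[CH2:5][C:9](Br)=[N:2][O:7]1` contains a new ring of five atoms with no formal charges: C9 now bears bromine, C5 and a double bond to N2, while C3 is a stereocentre bearing hydrogen, O7, C5 and the ketone group. Barriers from the complex of the two partners, in electronic energy, in the gas phase, on geometries optimised at B3LYP-D3(BJ)/def2-SVP. The two molecules first bind to a complex that lies 6.8 kcal/mol below them at B3LYP-D3(BJ)/def2-SVP; from the separated molecules the saddle point stands at 1.6 kcal/mol: the barriers here count from the complex, where the climb starts. Keep basis-set superposition in mind: with a double-zeta basis, partners that sit close use each other's basis functions, so the complex and the saddle point both come out a few kcal/mol too low relative to the separated molecules. Between B3LYP-D3(BJ)/def2-SVP and ωB97M-V/def2-TZVP this step's barrier moves by +3.4 kcal/mol: from 8.4 kcal/mol to 11.8 kcal/mol. The class's own record, 1,474 steps computed alike: a median move of +2.7 kcal/mol, eight of ten from +1.7 kcal/mol to +3.5 kcal/mol: this step lies inside that span. For a next step of this class computed alike: add the class's median to the barrier at B3LYP-D3(BJ)/def2-SVP and allow for 1.0 kcal/mol: in eight of ten or more of these steps the sum lay that near the barrier at ωB97M-V/def2-TZVP. This step's own sum, 11.1 kcal/mol, misses its barrier at ωB97M-V/def2-TZVP by 0.7 kcal/mol: within the allowance; taken as it is, the barrier at B3LYP-D3(BJ)/def2-SVP misses that at ωB97M-V/def2-TZVP by 3.4 kcal/mol; this step is itself among the 1,474 steps counted.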